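The reactant side as drawn is a five-membered ring of three carbons and two adjacent nitrogens, with a hydroxyl group on the carbon next to the unprotonated nitrogen: `Oc1n[nH:1][cH:6][cH:4]1>>OC1=N[NH+:1]=[C-:6][CH2:4]1`. One ring hydrogen changes its carbon. C4-H6 forms and C6-H6 breaks, which leaves a methylene group in the ring and, as drawn, a carbon with a formal negative charge beside a positively charged nitrogen.

In e, and in the order reactant end of the path, transition state, product end, the named atoms bear these IAO charges, at B3LYP-D3(BJ)/def2-SVP: H6 0.15, 0.25, 0.18; C6 -0.08, -0.28, -0.20; C4 -0.27, -0.24, -0.30; N1 -0.11, -0.11, -0.09. C6 is the ring carbon bonded to the nitrogen that carries a hydrogen, and it is the carbon that gives up H6; among the named atoms C6 has become more negative by 0.20 e on the way to the transition state, more than any other.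

The Wiberg bond orders (IAO basis, at B3LYP-D3(BJ)/def2-SVP) of the bonds that change, again at the reactant end of the path, the transition state and the product end: C4-H6 0.00, 0.44, 0.91; C6-H6 0.95, 0.45, 0.01; C6-C4 1.52, 1.24, 1.05; N1-C6 1.29, 1.34, 1.66. H6 sits between two neighbouring ring carbons at the saddle point, bound to C6 on one side and to C4, the carbon next to the hydroxyl-bearing carbon, on the other; none of the bonds that form or break is clearly ahead at the transition state: each has gone through 48% to 53% of its change in bond order. Over the bonds that form or break (C4-H6 and C6-H6), and not over those that only change their order, the synchronicity at the transition state comes to 0.95; at 1 all of them would have gone through the same share of their change in bond order. In the mode that belongs to the single imaginary frequency of 1253i cm-1 at the transition state, C4-H6 has the largest share of the stretching of the two forming and breaking bonds: 57%. Reactant end of the path, transition state, product end: in that order, the sum of the Wiberg orders of the changing bonds that end at one atom: C6 (C6-H6, C6-C4 and N1-C6): 3.76, 3.03, 2.72, the transition state's neither the lowest nor the highest of the three by as much as 0.10.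

For this hop of H6 from one ring carbon to its neighbour the calculation gives a barrier in electronic energy above the minimum at the reactant end of the path at ωB97M-V/def2-TZVP//B3LYP-D3(BJ)/def2-SVP in the gas phase that comes to 66.3 kcal/mol.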